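`C/[N+:2]([CH2-:5])=[CH:9]/C#N.CO[CH:8]=[CH2:6]>>CO[C@H:8]1[C@@H:9](C#N)[N:2](C)[CH2:5][CH2:6]1`

`C/[N+:2]([CH2-:5])=[CH:9]/C#N.C[CH:8]=[CH2:6]>>C[N:2]1[CH2:5][CH2:6][C@H:8](C)[C@@H:9]1C#N`

Each of the two reactions drawn here, read from left to right, is a 1,3-dipolar cycloaddition of an azomethine ylide to an alkene.

The methoxy member and the methyl member start from one and the same ylide. It is a chain of three atoms: a methylene end, C5, with the formal negative charge; a nitrogen, N2, with the formal positive charge and a methyl group; and a carbon, C9, double-bonded to N2 and carrying a cyano group and one hydrogen. The partner in each case is a small alkene with a bare methylene end, C6, and a substituted end, C8, which carries one hydrogen and the group that varies. Two bonds form in both reactions: C9-C8 joins the cyano-bearing carbon of the ylide to the substituted alkene carbon, and C5-C6 joins the two methylene ends. C8-C6 and N2-C9 each drop to a single bond. No bond breaks as drawn. The one change between the members sits on C8, an atom of the new bond C9-C8: the methoxy member has a methoxy group there, attached through its oxygen, and the methyl member has a methyl group. Each product is a saturated five-membered ring of N2, C5, C6, C8 and C9, with a methyl group on N2, the cyano group on C9, and its member's group on C8.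

One set of geometries, from B3LYP-D3(BJ)/def2-SVP, serves both levels; both members' barriers are counted from the separated molecules; the numbers compared are electronic energies in the gas phase; which barrier is the lower is said only for gaps over 1.0 kcal/mol. Each member's transition state is the exo one; the endo paths are not compared here. For the methoxy member the barrier at M06-2X/def2-TZVP is 6.2 kcal/mol, for the methyl member it is 3.1 kcal/mol; the methyl member's is the lower by 3.1 kcal/mol. At ωB97M-V/def2-TZVP the calculation gives 6.5 kcal/mol for the methoxy member and 3.4 kcal/mol for the methyl member; between the two lies a gap of 3.1 kcal/mol, the methyl member being the lower. Between M06-2X/def2-TZVP and ωB97M-V/def2-TZVP the two barriers move by +0.3 kcal/mol (the methoxy member) and +0.3 kcal/mol (the methyl member); the gap, the methyl member's barrier less the methoxy member's, stays at -3.1 kcal/mol: unchanged to the tenth. Over 93 counted pairs, made of 110 reactions of this class, barriers move by 0.2 kcal/mol in the median, gaps by 0.2 kcal/mol, each taken without its sign; in eight of ten pairs the gap moves by 0.4 kcal/mol at most; the order that is called at M06-2X/def2-TZVP, in 60 pairs, stands at ωB97M-V/def2-TZVP in 56, is turned round in none and is too close to call in 4; this pair is among those counted. Turning to a further pair of the class, the estimate of the gap at ωB97M-V/def2-TZVP is the gap at M06-2X/def2-TZVP, to within 0.4 kcal/mol in eight cases of ten; a barrier's own median move, 0.2 kcal/mol, does not exceed a gap's 0.2 kcal/mol; none of these numbers says how accurate either level is. For this pair the gap's move is 0.0 kcal/mol: within the 0.4 kcal/mol that covers eight cases of ten; the pair's order holds: the methyl member has the lower barrier at M06-2X/def2-TZVP and at ωB97M-V/def2-TZVP.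

How often such an estimate holds was counted on some computed cases of the class; for further cases it may hold less often.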